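The forecaster could see the structures, the bonds that change, the level and the medium. It could see no number of the calculation. I start from the same place. Here is the step: `C[C:6](=[O:1])[C:10](C1OCCO1)=[C:7]=[O:8].C1C[C:2](=[O:5])C1>>C[C:6]1=[C:10](C2OCCO2)[C:7](=[O:8])[O:5][C:2]2(CCC2)[O:1]1`.

The step drawn here, read from left to right, is a [4+2] cycloaddition of an alpha-oxoketene with a carbonyl compound to a 1,3-dioxin-4-one.

Partner A is `C[C:6](=[O:1])[C:10](=[C:7]=[O:8])C1OCCO1`, which bears O1, C6, C7, O8 and C10, and partner B is `[O:5]=[C:2]1CCC1`, which bears C2 and O5.

I read the atoms off one by one. In partner A, O1 is double-bonded to C6, and C6 carries a methyl group. C6 is joined to C10. C10 bears a five-membered ring with two oxygens in it. C7 stands between C10 and O8, with a double bond to each. In partner B, C2 belongs to a four-membered ring and is double-bonded to O5.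

Now the changes as drawn. Two bonds form: O1-C2 and C7-O5. O1-C6 drops to a single bond. C10-C7 drops to a single bond. C2-O5 drops to a single bond. C6-C10 rises to a double bond. The product has a new six-membered ring with two oxygens in it. C2 stays in the four-membered ring. C7 stays a carbonyl carbon and keeps O8.

Now I follow the forecaster. It reasoned that C7 would be a hard electrophile and that O5 would attack it as the nucleophile. The forecaster judged O1 a weak nucleophile. It thought that C2 would turn electrophilic only once charge had built up on O5. The forecaster expected C7-O5 to be short at the transition state and expected O1-C2 to be long. The forecaster reasoned that the addition would be fast and that the ketone would be an activated partner. The forecaster inferred a figure for the barrier from that. The forecaster concluded that the short C7-O5 contact would make the transition state central.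

I set all that aside and take the questions one at a time. Geometry comes first.

The computed saddle point has C7-O5 at 1.95 Å at the transition state. The forecast of 1.75 Å for C7-O5 was 0.20 Å too short.

On the O1 side I find O1-C2 at 2.19 Å. The forecast of 2.15 Å for O1-C2 was 0.04 Å too short, which counts as a hit.

For scale I want the finished bonds. There I find O1-C2 at 1.42 Å at the product end of the path and C7-O5 at 1.38 Å.

Lengths are one measure. I want a second one, so I turn to bond orders. The bond orders are of Wiberg's kind, in the IAO basis and the charges are IAO charges, at B3LYP-D3(BJ)/def2-SVP.

I begin with the two new bonds. The bond order of O1-C2 at the transition state, 0.16, is smaller than that of C7-O5, 0.30. Then the frame of partner A, where I read a bond order of 1.18 for C6-C10 at the transition state, a bond order of 1.63 for O1-C6 and a bond order of 1.42 for C10-C7. The two remaining bonds stand at a bond order of 1.65 for C2-O5 and a bond order of 1.99 for C7-O8.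

How far have the new bonds come? O1-C2 has covered 17% of the way to its product bond order, and C7-O5 has covered 30% of the way to its product bond order. The pair comes with a synchronicity of 0.71 at the transition state. On average the two forming bonds stand at 23% of their change in bond order at the transition state. The blind forecast that the transition state would be central does not hold: the transition state is early.

Along the path, the path runs in two stages through a single transition state, with no minimum between them.

Now I need energies. Barriers are counted from the separated molecules; unless something else is named they are given in enthalpy, in the gas phase, at ωB97M-V/def2-TZVP//B3LYP-D3(BJ)/def2-SVP.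

I take the two ends of the step. The calculation assigns it a -26.3 kcal/mol reaction energy in enthalpy between the separate, relaxed molecules of the two sides at ωB97M-V/def2-TZVP//B3LYP-D3(BJ)/def2-SVP in the gas phase.

Next, what the saddle point costs each partner. The electronic distortion energy of partner A at B3LYP-D3(BJ)/def2-SVP in the gas phase, 16.9 kcal/mol, is larger than that of partner B, 3.0 kcal/mol. Against that cost stands an electronic interaction energy of -19.4 kcal/mol between the two distorted partners at the transition state at B3LYP-D3(BJ)/def2-SVP in the gas phase.

Then the frontier orbitals, in both directions. The gap from the HOMO of partner A to the LUMO of partner B at B3LYP-D3(BJ)/def2-SVP, 6.1 eV, is larger than the gap from the HOMO of partner B to the LUMO of partner A at B3LYP-D3(BJ)/def2-SVP, 5.4 eV.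

Charge comes next. Partner A has taken up 0.13 e of charge at the transition state, and partner B has given up 0.13 e of charge at the transition state.

That leaves the climb from the separated molecules. The barrier in enthalpy above the separated molecules in the gas phase, always with the saddle point and the minima on both sides as optimised at B3LYP-D3(BJ)/def2-SVP, comes to 9.4 kcal/mol at B3LYP/6-31G(d), 5.7 kcal/mol at PBE0-D3(BJ)/def2-TZVP and 6.9 kcal/mol at ωB97M-V/def2-TZVP. The blind forecast of 14.0 kcal/mol for the barrier in enthalpy above the separated molecules at ωB97M-V/def2-TZVP//B3LYP-D3(BJ)/def2-SVP in the gas phase was 7.1 kcal/mol too high.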